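`C=C[N:3]=[N+:1]=[N-:8].C[C:5](C)=[CH:9]C=O`

Two new bonds have to be made: N3-C9 forms and N8-C5 forms. They join the two ends of the azide unit of `C=C[N:3]=[N+:1]=[N-:8]` to the two carbon atoms of the carbon-carbon double bond of `C[C:5](C)=[CH:9]C=O`. In the drawn structures C9-C5 drops to a single bond, and N3-N1 drops to a single bond as well. N1 stays between N3 and N8. N3 carries the vinyl group, C5 carries two methyl groups, and C9 carries the aldehyde group. The product `C=C[N:3]1[N:1]=[N:8][C:5](C)(C)[C@@H:9]1C=O` holds these atoms in one ring, with C9 as a stereocentre. At the saddle point the reacting atoms form a ring of five atoms, and the aldehyde's carbonyl group is s-trans to the reacting C9-C5 double bond.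

How high does this saddle point lie above the two molecules, and what does the ring closure give back? An answer needs a convention: the level is B3LYP-D3(BJ)/def2-SVP in the gas phase and the energies are given in electronic energy, unless something else is named; a barrier is counted from the separated molecules. The saddle point and the minima on both sides were optimised there, and all further levels are single points on those geometries. The calculation finds a barrier in electronic energy above the separated molecules at B3LYP-D3(BJ)/def2-SVP in the gas phase that comes to 15.9 kcal/mol. For the product side it yields a reaction energy of -25.2 kcal/mol in electronic energy between the separate, relaxed molecules of the two sides at B3LYP-D3(BJ)/def2-SVP in the gas phase.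

How far does the number differ at the other levels? The survey begins with the level that shares its functional with the optimisation, and on the same geometries it has a barrier in electronic energy above the separated molecules at B3LYP-D3(BJ)/6-31G(d)//B3LYP-D3(BJ)/def2-SVP in the gas phase that comes to 14.6 kcal/mol. Against the geometry's own level, going from B3LYP-D3(BJ)/def2-SVP to B3LYP-D3(BJ)/6-31G(d)//B3LYP-D3(BJ)/def2-SVP, in electronic energy in the gas phase, lowers the barrier, counted from the separated molecules, by 1.3 kcal/mol. With that same basis set in another functional, the computed result is a barrier in electronic energy above the separated molecules at M06-2X/6-31G(d)//B3LYP-D3(BJ)/def2-SVP in the gas phase that comes to 18.9 kcal/mol. Here going from B3LYP-D3(BJ)/def2-SVP to M06-2X/6-31G(d)//B3LYP-D3(BJ)/def2-SVP, in electronic energy in the gas phase, raises the barrier, counted from the separated molecules, by 3.0 kcal/mol, and the product side has a reaction energy of -33.6 kcal/mol in electronic energy between the separate, relaxed molecules of the two sides at M06-2X/6-31G(d)//B3LYP-D3(BJ)/def2-SVP in the gas phase.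

Next come two levels that share one functional. For the one, going from B3LYP-D3(BJ)/def2-SVP to ωB97X-D/6-311+G(d,p)//B3LYP-D3(BJ)/def2-SVP, in electronic energy in the gas phase, raises the barrier, counted from the separated molecules, by 4.7 kcal/mol. For the other, going from B3LYP-D3(BJ)/def2-SVP to ωB97X-D/def2-TZVP//B3LYP-D3(BJ)/def2-SVP, in electronic energy in the gas phase, raises the barrier, counted from the separated molecules, by 7.7 kcal/mol. The remaining level has a barrier in electronic energy above the separated molecules at ωB97M-V/def2-TZVP//B3LYP-D3(BJ)/def2-SVP in the gas phase that comes to 21.2 kcal/mol. Its reaction energy appears as a reaction energy of -30.8 kcal/mol in electronic energy between the separate, relaxed molecules of the two sides at ωB97M-V/def2-TZVP//B3LYP-D3(BJ)/def2-SVP in the gas phase. For this level, going from B3LYP-D3(BJ)/def2-SVP to ωB97M-V/def2-TZVP//B3LYP-D3(BJ)/def2-SVP, in electronic energy in the gas phase, raises the barrier, counted from the separated molecules, by 5.4 kcal/mol.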